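Start with the drawing and ask what it alone can tell: `c1ccc(O[C:9](=[CH2:7])[N-:4][N+:6]#[C:3]c2ccccc2)cc1>>c1ccc(O[C:9]2=[N:4][N:6]=[C:3](c3ccccc3)[CH2:7]2)cc1`. On the left, C3 carries a phenyl ring and is drawn triple-bonded to N6, which bears the positive charge. N4, next to it, bears the negative charge. N4 is joined to C9, and C9 carries the phenoxy group and a double bond to C7, a methylene end with no substituent. On the right, C3-C7 is a new bond, and it closes a five-membered ring of C3, N6, N4, C9 and C7. C9-C7 drops to a single bond and N4-C9 rises to a double bond. C3-N6, drawn triple on the left, is drawn double on the right. The phenyl ring stays on C3 and the phenoxy group stays on C9, and the product carries no formal charges.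

As drawn, from left to right, this step is a 1,5-electrocyclisation of an N-vinyl nitrile imine.

That much comes from the structures. What has to be known lies beyond them: how high is the saddle point between these two ends, what energy separates the ends, and how far do those figures differ from level to level? The saddle point and the minima on both sides were optimised at B3LYP-D3(BJ)/def2-SVP, and each other level here is a single point on those geometries. Barriers are counted from the reactant at its lowest located minimum; unless something else is named they are given in electronic energy, in the gas phase, at B3LYP-D3(BJ)/def2-SVP.

What, then, is the height at the level of the optimisation? The step carries an 18.5 kcal/mol barrier in electronic energy above the reactant at its lowest located minimum at B3LYP-D3(BJ)/def2-SVP in the gas phase. For the two ends, the calculation gives a reaction energy of -39.6 kcal/mol in electronic energy between the separate, relaxed molecules of the two sides at B3LYP-D3(BJ)/def2-SVP in the gas phase.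

Does the figure stay put when the basis set alone is changed? A single point with the other basis set yields a 17.5 kcal/mol barrier in electronic energy above the reactant at its lowest located minimum at B3LYP-D3(BJ)/def2-TZVP//B3LYP-D3(BJ)/def2-SVP in the gas phase. The two ends now stand at a reaction energy of -38.9 kcal/mol in electronic energy between the separate, relaxed molecules of the two sides at B3LYP-D3(BJ)/def2-TZVP//B3LYP-D3(BJ)/def2-SVP in the gas phase. How large is the shift? Set against B3LYP-D3(BJ)/def2-SVP, B3LYP-D3(BJ)/def2-TZVP//B3LYP-D3(BJ)/def2-SVP moves the barrier, counted from the reactant at its lowest located minimum, by 1.0 kcal/mol, which counts as about the same, both in electronic energy in the gas phase.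

Next, the basis set of the optimisation stays and the functional changes. This single point returns a 16.3 kcal/mol barrier in electronic energy above the reactant at its lowest located minimum at B3LYP/def2-SVP//B3LYP-D3(BJ)/def2-SVP in the gas phase. Its figure for the ends is a reaction energy of -42.2 kcal/mol in electronic energy between the separate, relaxed molecules of the two sides at B3LYP/def2-SVP//B3LYP-D3(BJ)/def2-SVP in the gas phase. And the shift? Set against B3LYP-D3(BJ)/def2-SVP, B3LYP/def2-SVP//B3LYP-D3(BJ)/def2-SVP lowers the barrier, counted from the reactant at its lowest located minimum, by 2.2 kcal/mol, both in electronic energy in the gas phase.

A different functional remains to be asked about, and it comes with two basis sets. With the first, the computed height is an 18.7 kcal/mol barrier in electronic energy above the reactant at its lowest located minimum at M06-2X/6-311+G(d,p)//B3LYP-D3(BJ)/def2-SVP in the gas phase. The ends come out at a reaction energy of -45.6 kcal/mol in electronic energy between the separate, relaxed molecules of the two sides at M06-2X/6-311+G(d,p)//B3LYP-D3(BJ)/def2-SVP in the gas phase. What is the distance from the starting figure? Set against B3LYP-D3(BJ)/def2-SVP, M06-2X/6-311+G(d,p)//B3LYP-D3(BJ)/def2-SVP moves the barrier, counted from the reactant at its lowest located minimum, by 0.2 kcal/mol, which counts as about the same, both in electronic energy in the gas phase.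

With the second basis set, the last single point brings a 19.6 kcal/mol barrier in electronic energy above the reactant at its lowest located minimum at M06-2X/def2-TZVP//B3LYP-D3(BJ)/def2-SVP in the gas phase. For the ends it brings a reaction energy of -44.3 kcal/mol in electronic energy between the separate, relaxed molecules of the two sides at M06-2X/def2-TZVP//B3LYP-D3(BJ)/def2-SVP in the gas phase. One question is left, the shift at this last level. Set against B3LYP-D3(BJ)/def2-SVP, M06-2X/def2-TZVP//B3LYP-D3(BJ)/def2-SVP raises the barrier, counted from the reactant at its lowest located minimum, by 1.1 kcal/mol, both in electronic energy in the gas phase.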